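`[F:7][C:1][F:3].CC[C:4]#[C:2]CC(C)C`

Two fluorines sit on C1, the carbene carbon of `F[C]F`, and nothing else is bonded to it. The alkyne `CC[C:4]#[C:2]CC(C)C` carries an ethyl group on C4 and an isobutyl group on C2, one at each end of the triple bond. Drawn out, the step is `[F:7][C:1][F:3].CC[C:4]#[C:2]CC(C)C>>CC[C:4]1=[C:2](CC(C)C)[C@:1]1([F:7])[F:3]`. The step drawn here, read from left to right, is an addition of a singlet carbene to an alkyne (a cyclopropene forms). Two bonds form, C1-C4 and C1-C2. The product is a three-membered ring that keeps both fluorines on one carbon and holds a double bond between the other two ring carbons.

As a synthetic chemist, I want one figure for the climb to the saddle point, but which figure is that? How far does it move when the kind of energy changes? How far does it move when the functional or the basis set changes on the same geometries? And what happens when a solvent model is switched on?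

We need a convention before any figure: energies are given in electronic energy at ωB97M-V/def2-TZVP//B3LYP-D3(BJ)/def2-SVP in the gas phase, unless something else is named, and a barrier is counted from the complex of the two partners. On that footing, the calculation gives a barrier of 10.0 kcal/mol in electronic energy above the complex of the two partners at ωB97M-V/def2-TZVP//B3LYP-D3(BJ)/def2-SVP in the gas phase.

Vibration comes in next, and the saddle point carries a barrier of 10.1 kcal/mol in electronic energy with zero-point energy above the complex of the two partners at ωB97M-V/def2-TZVP//B3LYP-D3(BJ)/def2-SVP in the gas phase. On the functional used for the geometries, going from electronic energy to electronic energy with zero-point energy at B3LYP-D3(BJ)/def2-SVP in the gas phase moves the barrier, counted from the complex of the two partners, by 0.1 kcal/mol, which counts as about the same.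

The enthalpy of activation is the heat content of the saddle point minus that of the starting complex, with vibrational and thermal energy counted in. For this step, the enthalpy route yields a barrier of 9.1 kcal/mol in enthalpy above the complex of the two partners at ωB97M-V/def2-TZVP//B3LYP-D3(BJ)/def2-SVP in the gas phase. On the geometry functional, going from electronic energy to enthalpy at B3LYP-D3(BJ)/def2-SVP in the gas phase moves the barrier, counted from the complex of the two partners, by 0.9 kcal/mol, which counts as about the same.

Free energy is the next stop, and the plain harmonic treatment yields a barrier of 11.9 kcal/mol in free energy (harmonic, 1 atm) above the complex of the two partners at ωB97M-V/def2-TZVP//B3LYP-D3(BJ)/def2-SVP in the gas phase. Changing the standard state brings a barrier of 11.9 kcal/mol in free energy (harmonic, 1 M) above the complex of the two partners at ωB97M-V/def2-TZVP//B3LYP-D3(BJ)/def2-SVP in the gas phase. The geometry functional has its own account: going from electronic energy to free energy (harmonic, 1 atm) at B3LYP-D3(BJ)/def2-SVP in the gas phase raises the barrier, counted from the complex of the two partners, by 1.9 kcal/mol.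

Treating the low modes differently brings a barrier of 11.4 kcal/mol in free energy (low modes after Grimme, 1 atm) above the complex of the two partners at ωB97M-V/def2-TZVP//B3LYP-D3(BJ)/def2-SVP in the gas phase. With the other standard state, the step shows a barrier of 11.4 kcal/mol in free energy (low modes after Grimme, 1 M) above the complex of the two partners at ωB97M-V/def2-TZVP//B3LYP-D3(BJ)/def2-SVP in the gas phase. For the same treatment on the geometry functional, going from electronic energy to free energy (low modes after Grimme, 1 atm) at B3LYP-D3(BJ)/def2-SVP in the gas phase raises the barrier, counted from the complex of the two partners, by 1.4 kcal/mol.

Now I keep the structures and swap the method. On the geometries optimised at B3LYP-D3(BJ)/def2-SVP, the saddle point's and those of the minima on both sides, the barrier in electronic energy above the complex of the two partners in the gas phase comes to 5.7 kcal/mol at B3LYP-D3(BJ)/def2-SVP, 4.1 kcal/mol at PBE0-D3(BJ)/def2-SVP, 4.1 kcal/mol at PBE0-D3(BJ)/def2-TZVP and 10.0 kcal/mol at ωB97M-V/def2-TZVP. Set against the geometry's own method, one swap works out like this: in electronic energy in the gas phase, the change from B3LYP-D3(BJ)/def2-SVP to PBE0-D3(BJ)/def2-SVP//B3LYP-D3(BJ)/def2-SVP lowers the barrier, counted from the complex of the two partners, by 1.6 kcal/mol. The larger basis set goes on the same footing: in electronic energy in the gas phase, the change from B3LYP-D3(BJ)/def2-SVP to PBE0-D3(BJ)/def2-TZVP//B3LYP-D3(BJ)/def2-SVP lowers the barrier, counted from the complex of the two partners, by 1.6 kcal/mol.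

Solvent comes last. Going from the gas phase to a conductor-like polarizable continuum model of acetonitrile at B3LYP-D3(BJ)/def2-SVP, in electronic energy, moves the barrier, counted from the complex of the two partners, by 0.0 kcal/mol, which counts as about the same. Alongside that, going from the gas phase to the SMD (solvation model based on density) continuum model of acetonitrile at B3LYP-D3(BJ)/def2-SVP, in electronic energy, moves the barrier, counted from the complex of the two partners, by 0.8 kcal/mol, which counts as about the same. The other solvent gets the same two models. Going from the gas phase to a conductor-like polarizable continuum model of toluene at B3LYP-D3(BJ)/def2-SVP, in electronic energy, moves the barrier, counted from the complex of the two partners, by 0.0 kcal/mol, which counts as about the same. Likewise, going from the gas phase to the SMD (solvation model based on density) continuum model of toluene at B3LYP-D3(BJ)/def2-SVP, in electronic energy, moves the barrier, counted from the complex of the two partners, by 0.9 kcal/mol, which counts as about the same.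

The step closes with a reaction energy of -51.9 kcal/mol in electronic energy between the minima at the two ends of the path at B3LYP-D3(BJ)/def2-SVP in the gas phase. The calculation also has a reaction energy of -47.8 kcal/mol in electronic energy between the minima at the two ends of the path at ωB97M-V/def2-TZVP//B3LYP-D3(BJ)/def2-SVP in the gas phase.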